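What sits on the reacting atoms can be read off the drawing: `C[N:8]1[C:2](=O)[CH2:7][C@@H:9]1c1ccoc1>>C[N:8]=[C:2]=O.c1cc([CH:9]=[CH2:7])co1`.

The step drawn here, read from left to right, is a [2+2] cycloreversion of a beta-lactam to an alkene and an isocyanate.

Which atoms form the ring of the reactant? There are four, N8, C2, C7 and C9, in that order around a four-membered ring, with C9 bonded back to N8.

What does each of them carry? N8 carries a methyl group and no hydrogen. C2 is the carbonyl carbon, doubly bonded to its oxygen and standing between N8 and C7, so N8-C2 is the amide bond of the lactam. C7 is a methylene carbon with two hydrogens. C9 carries one hydrogen and a furan ring, and it is the one stereocentre of the reactant.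

How is the furan ring attached? It is a five-membered ring of four carbons and one oxygen, joined to C9 through a ring carbon that stands one atom away from the ring oxygen. None of its bonds is among those that change.

Which bonds break? Two ring bonds break, C7-C2 and C9-N8, and they lie opposite each other in the ring.

What is new in the two products? In `C[N:8]=[C:2]=O`, the isocyanate, N8-C2 rises to a double bond, and C2 now bears two double bonds, one to N8 and one to its oxygen. In `[CH2:7]=[CH:9]c1ccoc1`, the alkene, C7-C9 rises to a double bond, which leaves C7 as a terminal methylene end and C9 with its hydrogen and the furan ring, no longer a stereocentre.

Both barriers count from the reactant at its lowest located minimum, at B3LYP-D3(BJ)/def2-SVP in the gas phase, with geometries and harmonic frequencies of that level; in this class one molecule passes through the saddle point.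

Added here is the change in zero-point energy, the energy that a molecule's vibrations keep even at absolute zero.

A correction of -2.2 kcal/mol leads from 46.5 kcal/mol in electronic energy to 44.3 kcal/mol with zero-point energy.

43 reactions counted for the class: a median correction of -3.3 kcal/mol, four in five between -3.5 kcal/mol and -2.5 kcal/mol.

For a further reaction of the class: its electronic barrier less 3.3 kcal/mol, margin 0.8 kcal/mol: enough in at least four of five counted reactions.

What the median correction gives here, 43.2 kcal/mol, misses the computed 44.3 kcal/mol by 1.1 kcal/mol: outside the margin.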